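`CC(=O)[CH:2]=[N+:1]=[N-:8].c1ccc(CC[C:3]#[CH:4])cc1`

Start with the ring of five reacting atoms at the saddle point: C2, N1, N8, C3 and C4. Where do those atoms come from? Here is the step as drawn: `CC(=O)[CH:2]=[N+:1]=[N-:8].c1ccc(CC[C:3]#[CH:4])cc1>>CC(=O)[C@H:2]1[N:1]=[N:8][C:3](CCc2ccccc2)=[CH:4]1`.

Read the left side with me. C2 bears a hydrogen and the carbonyl group, and it is doubly bonded to N1, which carries the positive charge. N1 is joined in turn to N8, which carries the negative charge. In the other molecule, C4 is the end of the triple bond and holds a hydrogen, while C3 holds the chain of two methylene groups leading to the phenyl ring.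

Now read the right side. C2 is bonded to C4 and N8 is bonded to C3, so two bonds form, C2-C4 and N8-C3. C2-N1 drops to a single bond, and C3-C4 is drawn triple on the left and double on the right. The step drawn here, read from left to right, is a 1,3-dipolar cycloaddition of a diazo compound to an alkyne.

Where does the geometry come from? The saddle point and the minima on both sides were optimised at B3LYP-D3(BJ)/def2-SVP. Every other level you meet below is a single point on those same structures. Two questions stand open for you. How high is the barrier at each level, and how far does the number differ from level to level? And what does the reaction energy come to at each?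

What follows is electronic energy at B3LYP-D3(BJ)/def2-SVP in the gas phase, with each barrier counted from the separated molecules, wherever nothing else is named.

How high is the barrier, then? The calculation finds a barrier that comes to 12.7 kcal/mol above the separated molecules, in electronic energy at B3LYP-D3(BJ)/def2-SVP in the gas phase. And the step as a whole? Between its two sides lies a -48.3 kcal/mol reaction energy between the separate, relaxed molecules of the two sides, in electronic energy at B3LYP-D3(BJ)/def2-SVP in the gas phase.

Now turn to a level that keeps the basis set of the geometry's own level and has another functional. What comes out? You read a barrier that comes to 15.5 kcal/mol above the separated molecules, in electronic energy at ωB97X-D/def2-SVP//B3LYP-D3(BJ)/def2-SVP in the gas phase. With it comes a -55.2 kcal/mol reaction energy between the separate, relaxed molecules of the two sides, in electronic energy at ωB97X-D/def2-SVP//B3LYP-D3(BJ)/def2-SVP in the gas phase. Going from B3LYP-D3(BJ)/def2-SVP to ωB97X-D/def2-SVP//B3LYP-D3(BJ)/def2-SVP, in electronic energy in the gas phase, raises the barrier, counted from the separated molecules, by 2.8 kcal/mol.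

Next, keep the functional of the geometry's own level and change the basis set. For the saddle point you now get a barrier that comes to 15.8 kcal/mol above the separated molecules, in electronic energy at B3LYP-D3(BJ)/def2-TZVP//B3LYP-D3(BJ)/def2-SVP in the gas phase. Alongside it stands a -42.3 kcal/mol reaction energy between the separate, relaxed molecules of the two sides, in electronic energy at B3LYP-D3(BJ)/def2-TZVP//B3LYP-D3(BJ)/def2-SVP in the gas phase. Going from B3LYP-D3(BJ)/def2-SVP to B3LYP-D3(BJ)/def2-TZVP//B3LYP-D3(BJ)/def2-SVP, in electronic energy in the gas phase, raises the barrier, counted from the separated molecules, by 3.1 kcal/mol.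

Hold that basis set and change the functional. What do you find there? The saddle point lies at a barrier that comes to 14.5 kcal/mol above the separated molecules, in electronic energy at PBE0-D3(BJ)/def2-TZVP//B3LYP-D3(BJ)/def2-SVP in the gas phase. The two sides are separated by a -52.6 kcal/mol reaction energy between the separate, relaxed molecules of the two sides, in electronic energy at PBE0-D3(BJ)/def2-TZVP//B3LYP-D3(BJ)/def2-SVP in the gas phase. Going from B3LYP-D3(BJ)/def2-SVP to PBE0-D3(BJ)/def2-TZVP//B3LYP-D3(BJ)/def2-SVP, in electronic energy in the gas phase, raises the barrier, counted from the separated molecules, by 1.8 kcal/mol.

Now take one more functional on the same basis set. Here you meet a barrier that comes to 16.4 kcal/mol above the separated molecules, in electronic energy at ωB97M-V/def2-TZVP//B3LYP-D3(BJ)/def2-SVP in the gas phase. Beside it you can write a -51.0 kcal/mol reaction energy between the separate, relaxed molecules of the two sides, in electronic energy at ωB97M-V/def2-TZVP//B3LYP-D3(BJ)/def2-SVP in the gas phase. Going from B3LYP-D3(BJ)/def2-SVP to ωB97M-V/def2-TZVP//B3LYP-D3(BJ)/def2-SVP, in electronic energy in the gas phase, raises the barrier, counted from the separated molecules, by 3.7 kcal/mol.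

The final level differs from the geometry's own level in both functional and basis set. What does it say? For the saddle point, you read a barrier that comes to 16.0 kcal/mol above the separated molecules, in electronic energy at M06-2X/6-311+G(d,p)//B3LYP-D3(BJ)/def2-SVP in the gas phase. For the step as a whole, you read a -48.6 kcal/mol reaction energy between the separate, relaxed molecules of the two sides, in electronic energy at M06-2X/6-311+G(d,p)//B3LYP-D3(BJ)/def2-SVP in the gas phase. Going from B3LYP-D3(BJ)/def2-SVP to M06-2X/6-311+G(d,p)//B3LYP-D3(BJ)/def2-SVP, in electronic energy in the gas phase, raises the barrier, counted from the separated molecules, by 3.3 kcal/mol.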